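Start with the groups around the reacting atoms. In `[CH:8]#[N+:9][NH-:2]` three atoms stand in a row: C8, a carbon end with one hydrogen, then N9 with a formal positive charge, then N2, a nitrogen end with one hydrogen and a formal negative charge. Nothing but hydrogen hangs on either end. In `CC(=O)O[CH:6]=[CH2:4]` the double bond C6-C4 has two unlike ends. C6 carries the oxygen of the acetate group, and C4 is a plain methylene end.

The product `CC(=O)O[C@@H:6]1[CH:8]=[N:9][NH:2][CH2:4]1` tells which end meets which. C8-C6 forms, and N2-C4 forms. The carbon end of the three-atom partner therefore goes to the carbon that bears the acetate oxygen, and the nitrogen end goes to the methylene carbon. C6-C4 drops to a single bond, and the triple bond drawn for C8-N9 is drawn as a double bond in the product. The ring of the drawn product has five members, and C6 in it is a stereocentre with the acetate group still attached. At the saddle point the reacting atoms form a ring of five atoms.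

The saddle point and the minima on both sides were optimised at B3LYP-D3(BJ)/def2-SVP in the gas phase. The other levels are single points on those structures. For somebody who reads a barrier in a paper and plans around it, the open questions are practical ones. How high is the barrier of this ring closure? How far does the number differ when another level is named behind it?

A convention has to be set down for the energies: barriers are counted from the separated molecules; unless something else is named they are given in electronic energy, in the gas phase, at B3LYP-D3(BJ)/def2-SVP.

The shifts come in the order of the level names, beginning with the plain variant of the geometry's own method on the other basis set: set against B3LYP-D3(BJ)/def2-SVP, B3LYP/6-31G(d)//B3LYP-D3(BJ)/def2-SVP raises the barrier, counted from the separated molecules, by 5.5 kcal/mol, both in electronic energy in the gas phase. Next is the same basis set with the correction term in the name: set against B3LYP-D3(BJ)/def2-SVP, B3LYP-D3(BJ)/6-31G(d)//B3LYP-D3(BJ)/def2-SVP lowers the barrier, counted from the separated molecules, by 1.1 kcal/mol, both in electronic energy in the gas phase. Then comes the remaining level: set against B3LYP-D3(BJ)/def2-SVP, M06-2X/6-31G(d)//B3LYP-D3(BJ)/def2-SVP moves the barrier, counted from the separated molecules, by 0.0 kcal/mol, which counts as about the same, both in electronic energy in the gas phase.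

Now the barriers themselves, in the same order. For the approach of the two molecules to the five-atom ring, with the saddle point and the minima on both sides kept as optimised at B3LYP-D3(BJ)/def2-SVP, the barrier in electronic energy above the separated molecules in the gas phase comes to 6.7 kcal/mol at B3LYP-D3(BJ)/def2-SVP, 12.2 kcal/mol at B3LYP/6-31G(d), 5.6 kcal/mol at B3LYP-D3(BJ)/6-31G(d) and 6.6 kcal/mol at M06-2X/6-31G(d).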